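Question: which bonds change in the step `C[SiH:7](C)[O:5]/[CH:6]=[CH:9]\[C:3](c1cccc(F)c1)=[O:1]>>C[SiH:7](C)[O:1]/[C:3](c1cccc(F)c1)=[CH:9]\[CH:6]=[O:5]`, and what barrier does that step have in each of two calculations?

Si7 carries two methyl groups and one hydrogen, and its fourth bond goes to O5. O5 sits on C6, which bears one hydrogen and is double-bonded to C9. C9 also bears one hydrogen and is joined to the carbonyl carbon C3. C3 carries O1 as its carbonyl oxygen, along with an aryl ring that has fluorine in the meta position. As drawn, O5 and C3 stand cis across C9-C6. The step drawn here, read from left to right, is a 1,5-shift of a silyl group between the two oxygens of a silyl enol ether of a 1,3-dicarbonyl compound.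

The reactant `C[SiH:7](C)[O:5]/[CH:6]=[CH:9]\[C:3](=[O:1])c1cccc(F)c1` is one molecule in which the chain O1, C3, C9, C6, O5 links the two oxygens, with Si7 bonded at the O5 end. Two bonds at silicon change: O1-Si7 forms and O5-Si7 breaks. Along the chain, C3-C9 rises to a double bond and C6-O5 rises to a double bond, while O1-C3 drops to a single bond and C9-C6 drops to a single bond. The two methyl groups, the hydrogen on Si7 and the aryl ring keep their bonds as drawn. The product `C[SiH:7](C)[O:1]/[C:3](=[CH:9]\[CH:6]=[O:5])c1cccc(F)c1` is again a silyl enol ether, now with an aldehyde group at C6. C3 now bears O1, the aryl ring and the double bond to C9, and O1 now bears the silyl group.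

Counted from the reactant at its lowest located minimum: electronic energies, gas phase, geometries from B3LYP-D3(BJ)/def2-SVP throughout. Between B3LYP-D3(BJ)/def2-SVP and B3LYP-D3(BJ)/def2-TZVP this step's barrier moves by +0.7 kcal/mol: from 7.6 kcal/mol to 8.3 kcal/mol. Its class, 96 steps computed alike, has a median of +0.7 kcal/mol for that change, with eight of ten from +0.2 kcal/mol to +1.4 kcal/mol: this step lies inside that span. What to allow for on a next step of this class computed alike: 0.7 kcal/mol around the barrier at B3LYP-D3(BJ)/def2-SVP with the class's median added, as in eight of ten or more of these steps. On this step itself 7.6 kcal/mol with the median added gives 8.3 kcal/mol, 0.0 kcal/mol from the 8.3 kcal/mol at B3LYP-D3(BJ)/def2-TZVP: within that allowance; with nothing added the two barriers lie 0.7 kcal/mol apart; this step is one of the 96 steps counted.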